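At the reactant end of the path two separate molecules stand, each with every bond as drawn: the alkyne `C#CC(C)(C)C(=O)CC` and the sulfenic acid `CSO`. With labels on the reacting atoms, the step is written `CCC(=O)C(C)(C)[C:7]#[CH:5].C[S:3][OH:2]>>CCC(=O)C(C)(C)[C:7](=[CH2:5])[S@:3](C)=[O:2]`. The step drawn here, read from left to right, is a syn addition of a sulfenic acid to an alkyne over five centres, giving the vinyl sulfoxide.

In the alkyne, C5 is the terminal carbon and bears one hydrogen of its own, while C7 is the inner carbon, joined to a quaternary carbon that carries two methyl groups and the ketone carbonyl with its ethyl group. In the acid, S3 carries a methyl group and O2, and O2 carries H2. Reading the two sides against each other, two bonds form and one breaks. H2 leaves O2, which means that O2-H2 breaks, and H2 ends on C5 in the new bond C5-H2. S3 binds to C7, and C7-S3 is the other new bond. C5 and C7 are joined by a triple bond on the left and a double bond on the right, where C5 is a methylene end. S3 keeps its methyl group and O2 on both sides, and O2-S3 rises from a single bond to a double bond. The ketone, the ethyl group and the two methyl groups are drawn alike on both sides.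

Throughout, energies are given in electronic energy at B3LYP-D3(BJ)/def2-SVP in the gas phase, unless something else is named, and a barrier is counted from the complex of the two partners. Here by bond order is meant the Wiberg bond order in the IAO basis. The atoms to look at along the path are H2, O2, C5, S3 and C7. 3% of the way along the stretch of the path in which the bonds change the electronic energy at B3LYP-D3(BJ)/def2-SVP in the gas phase lies 7.5 kcal/mol above the complex of the two partners; C5-H2 measures 1.89 Å (bond order 0.07), C7-S3 measures 2.85 Å (0.06), O2-H2 measures 0.99 Å (0.79).

Where, on the way of H2 from O2 to C5, does the transition state lie? The transition state comes at 51% of the stretch of the path in which the bonds change. How high is the barrier for joining S3 to C7? The calculation finds a barrier in electronic energy above the complex of the two partners at B3LYP-D3(BJ)/def2-SVP in the gas phase that comes to 16.9 kcal/mol. Beside it stands a barrier in electronic energy above the complex of the two partners at ωB97M-V/def2-TZVP//B3LYP-D3(BJ)/def2-SVP in the gas phase that comes to 19.4 kcal/mol.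

The path has a single stage. Do O2-H2 and C5-H2 change together or one after the other? Along the path O2-H2 and C5-H2 change together. How far have C5-H2, C7-S3 and O2-H2 come at the transition state? At the transition state the three forming and breaking bonds stand, on average, at 41% of their change in bond order; under 40% counts as early and over 60% as late, so it is central; the per cent of the stretch measures something else, the place on the way. At what place on the stretch does each of these three bonds reach the middle of its change? C5-H2 is half changed at 54% of the stretch of the path in which the bonds change, C7-S3 is half changed at 54% of that stretch, and O2-H2 is half changed at 54% of that stretch.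

The bonds to look at next are C5-H2, C7-S3 and O2-H2. 96% of the way along the stretch of the path in which the bonds change the electronic energy at B3LYP-D3(BJ)/def2-SVP in the gas phase lies 7.0 kcal/mol below the complex of the two partners; C5-H2 measures 1.10 Å (bond order 0.89), C7-S3 measures 2.05 Å (0.73), O2-H2 measures 1.96 Å (0.05). The point at 96% of that stretch is not the path's end: its energy stands 7.2 kcal/mol above the minimum at the product end of the path. The whole step has a -14.2 kcal/mol reaction energy in electronic energy between the minima at the two ends of the path at B3LYP-D3(BJ)/def2-SVP in the gas phase. The def2-SVP basis is too small for the bonds of oxidised sulfur. B3LYP-D3(BJ)/def2-SVP puts this step's reaction energy too high: on the same geometries ωB97M-V/def2-TZVP gives -21.8 kcal/mol.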